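How high is the barrier of this step, given that one saddle point can carry several numbers?

Look at the reaction as drawn: `CC/[CH:6]=[CH:7]/[CH:1]=[CH2:3].N#C[C:9]#[CH:4]>>CC[C@@H:6]1[CH:7]=[CH:1][CH2:3][CH:4]=[C:9]1C#N`. The ethyl group sits on C6, one end of the four-carbon chain of C6, C7, C1 and C3. The other end, C3, is a bare methylene end. The cyano group sits on C9, one carbon of the triple bond, and the other carbon, C4, carries a hydrogen. Two bonds form, C3-C4 and C6-C9, and the product holds a six-membered ring. C1-C7 rises to a double bond, C3-C1 and C7-C6 drop to a single bond, and C4-C9 drops to a double bond.

As drawn, from left to right, this step is a Diels-Alder reaction with an alkyne as the dienophile.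

The forecaster reasoned that the ethyl-bearing diene was electron rich and that the cyano group lowered the accepting orbital of the alkyne. One would expect from this a barrier below that of an unactivated diene and alkyne. The forecaster thought the linear alkyne would have to bend at some cost. It reasoned that the ethyl group near a forming bond would add a further cost. The forecaster argued that turning two pi bonds into two sigma bonds should be strongly exothermic. It reasoned that an alkyne should release more than an alkene because a weak second pi bond would be traded for a strong sigma bond.

One convention comes with the numbers: unless something else is named, an energy here is an electronic energy at ωB97M-V/def2-TZVP on geometries from B3LYP-D3(BJ)/def2-SVP in the gas phase and a barrier is counted from the separated molecules. The calculation places the saddle point at a barrier of 18.4 kcal/mol in electronic energy above the separated molecules at ωB97M-V/def2-TZVP//B3LYP-D3(BJ)/def2-SVP in the gas phase. The blind forecast of 22.0 kcal/mol for the barrier in electronic energy above the separated molecules at ωB97M-V/def2-TZVP//B3LYP-D3(BJ)/def2-SVP in the gas phase proved 3.6 kcal/mol too high.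

That is the bare electronic figure, so now we walk through the other kinds of energy. With zero-point energy counted, the step has a barrier of 19.6 kcal/mol in electronic energy with zero-point energy above the separated molecules at ωB97M-V/def2-TZVP//B3LYP-D3(BJ)/def2-SVP in the gas phase.

The enthalpy of activation is the heat content of the saddle point minus that of the separated molecules, with the zero-point and thermal motion of each counted in. For this step the calculation finds a barrier of 18.8 kcal/mol in enthalpy above the separated molecules at ωB97M-V/def2-TZVP//B3LYP-D3(BJ)/def2-SVP in the gas phase.

Free energy is the next kind, and here the step shows a barrier of 30.7 kcal/mol in free energy (harmonic, 1 atm) above the separated molecules at ωB97M-V/def2-TZVP//B3LYP-D3(BJ)/def2-SVP in the gas phase. Treating the low modes after Grimme brings a barrier of 31.1 kcal/mol in free energy (low modes after Grimme, 1 atm) above the separated molecules at ωB97M-V/def2-TZVP//B3LYP-D3(BJ)/def2-SVP in the gas phase. Back with harmonic modes, a change of standard state brings a barrier of 28.8 kcal/mol in free energy (harmonic, 1 M) above the separated molecules at ωB97M-V/def2-TZVP//B3LYP-D3(BJ)/def2-SVP in the gas phase. With the Grimme treatment and that same standard state, the calculation arrives at a barrier of 29.2 kcal/mol in free energy (low modes after Grimme, 1 M) above the separated molecules at ωB97M-V/def2-TZVP//B3LYP-D3(BJ)/def2-SVP in the gas phase.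

Now to where the step leads. The path ends with a -66.8 kcal/mol reaction energy in electronic energy between the minima at the two ends of the path at ωB97M-V/def2-TZVP//B3LYP-D3(BJ)/def2-SVP in the gas phase. The geometry method gives a -64.4 kcal/mol reaction energy in electronic energy between the minima at the two ends of the path at B3LYP-D3(BJ)/def2-SVP in the gas phase. The separated molecules give a -67.8 kcal/mol reaction energy in electronic energy between the separate, relaxed molecules of the two sides at ωB97M-V/def2-TZVP//B3LYP-D3(BJ)/def2-SVP in the gas phase. The blind forecast of -52.0 kcal/mol for the reaction energy in electronic energy between the separate, relaxed molecules of the two sides at ωB97M-V/def2-TZVP//B3LYP-D3(BJ)/def2-SVP in the gas phase proved 15.8 kcal/mol too high.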